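A: Take the first structure as drawn, `C=C=NCC(N)=O`, with labels `C=[C:5]=[N:9][CH2:3][C:7](N)=[O:8]`. A terminal methylene group is double-bonded to C5, and C5 is double-bonded to N9: two cumulated double bonds that share one carbon. N9 carries the methylene group C3 by a single bond. C3 is bonded to C7, the carbonyl carbon of a primary amide, which has O8 as its oxygen and an amino group beside it. The molecule is an open chain.

B: Two things I read off that drawing. C5 and C3 are both bonded to N9 and not to each other. C7 and N9 are both bonded to C3 and not to each other. Before any label is carried beyond one step, say what a label is worth.

A: Gladly, and the overview with it.

One atom, one label, from the first structure to the last: that is our bookkeeping. Among like atoms of a molecule the calculations do not say which one carries a label on. From the first structure to the last, by the labels: C3-C5, N9-C7 and C5-O8 are there at the end and were not at the start; C3-C7 and C5-N9 were there at the start and are not at the end.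

B: Then the questions. Which bonds change in each of the two steps? What molecule stands between the steps? How far has each bond come at each saddle point, and how high is each barrier?

A: In step 1 C3-C5 and N9-C7 form and C3-C7 breaks. That gives `C=C1CN1C(N)=O`, with labels `C=[C:5]1[N:9]([C:7](N)=[O:8])[CH2:3]1`. This molecule holds a three-membered ring. Its members are C5, N9 and C3, and the terminal methylene group stands on C5, outside the ring. In this product C7 is bonded to N9 and not to C3; it carries its amino group and O8.

B: Two bonds form and one breaks, all within one molecule. What of the double bond from C5 to N9, and of the hydrogens?

A: As drawn, N9-C5 drops to a single bond. The bond from C5 to the terminal methylene group is drawn double on both sides of this step. C3 carries two hydrogens on both sides, and the bonds to hydrogen are left as they are.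

B: What shape do the reacting atoms take at the saddle point?

A: They form a ring of four atoms: C3, C7, N9 and C5.

B: How far apart are they there?

A: The optimised saddle point has lengths of 1.81 Å for C3-C7 and 1.52 Å for C3-C5 and 1.90 Å for N9-C7 at the saddle point of step 1.

B: And in bond orders, once you have said what you mean by the term?

A: Here by bond order is meant the Wiberg bond order in the IAO basis, by charge the IAO charge, at B3LYP-D3(BJ)/def2-SVP on the data set's geometries. For the breaking bond the calculation finds a C3-C7 bond order of 0.52 at the saddle point of step 1. The two forming bonds show a C3-C5 bond order of 0.83 and an N9-C7 bond order of 0.35. The ring's fourth edge shows an N9-C5 bond order of 1.34.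

B: Now the energy. What are the conventions?

A: Three statements.

A barrier counts from the molecule before its step, optimised on its own; all energies are electronic energies, without zero-point or thermal corrections, at B3LYP-D3/TZVP in the gas phase. Energies: the RGD1 data set's own, at B3LYP-D3/TZVP; bond orders and charges: ours, at B3LYP-D3(BJ)/def2-SVP on its geometries; the set tied each saddle point to its reaction by a trained classifier and reports no path followed from any of them at a DFT level. The data set lists steps 1 and 2 in the opposite direction: there the side told here as the reactant is listed as the product, and the barrier told here is counted from the data set's own energies of the saddle point and of that side.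

B: How high is the climb, then?

A: The calculation gives a barrier of 83.4 kcal/mol for step 1. Beside it stands a reaction energy of 15.6 kcal/mol for step 1. The way back has a reverse barrier of 67.8 kcal/mol for step 1.

B: On to the second step. What in `C=C1CN1C(N)=O` invites a further change?

A: Read the drawing. O8 is double-bonded to C7, C7 is bonded to N9, and N9 is a ring neighbour of C5. In step 2 C5-O8 forms and C5-N9 breaks. That gives `C=C1CN=C(N)O1`, with labels `C=[C:5]1[O:8][C:7](N)=[N:9][CH2:3]1`. The three-membered ring is gone and a five-membered ring stands in its place. Its members are C5, C3, N9, C7 and O8. In this product C3 is bonded to C5 and to N9.

B: One bond forms and one breaks. What do the drawn bonds around C7 do?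

A: As drawn, C7-O8 drops to a single bond and C7-N9 rises to a double bond. The amino group stands on C7 and the terminal methylene group on C5, both outside the ring. The bonds to hydrogen are left as they are in this step too.

B: And the saddle point?

A: The reacting atoms form a ring of four atoms: C5, N9, C7 and O8. The optimised geometry has lengths of 2.06 Å for C5-N9 and 2.24 Å for C5-O8 at the saddle point of step 2.

B: How much bond is there in each of the four edges?

A: For the breaking bond the computed value is a C5-N9 bond order of 0.42, for the forming bond a C5-O8 bond order of 0.20. The two ring bonds of C7 show a C7-O8 bond order of 1.45 and a C7-N9 bond order of 1.23.

B: And the barrier?

A: In the calculation this comes out as a barrier of 44.8 kcal/mol for step 2. The step has a reaction energy of -17.2 kcal/mol for step 2. For the back reaction there is a reverse barrier of 61.9 kcal/mol for step 2.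

B: All three sides have been drawn. What may be said of the two steps laid end to end?

A: A caution comes before any number.

This chain is our joining of separate entries of the data set: one entry's product is the next entry's reactant, and its energies in the two entries agree within 0.05 kcal/mol. Whether a molecule would take this road is not something that the numbers say.

B: Then place the second saddle point on the common scale.

A: The product of step 1 lies 15.6 kcal/mol above the starting molecule; step 2's barrier is 44.8 kcal/mol; so its saddle point lies 60.4 kcal/mol above the starting molecule.

B: Next, the top of the profile.

A: The highest point of this chain is the saddle point of step 1, 83.4 kcal/mol above the starting molecule.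

B: Now the final structure.

A: The end of this chain lies 1.6 kcal/mol below the starting molecule.

B: And the two barriers set against each other.

A: Judged by electronic energy, step 1 is the slowest step of this chain: its barrier, 83.4 kcal/mol, is the largest, and it is also the largest rise to any later saddle point.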